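A: The forecaster saw the two drawn structures, the list of bonds that change, the level and the medium. It saw no energy, no length and no bond order. The reactant is `[H]/N=[C:5]1\N[CH:8]=[C:7](C)C[C:4]1=O` and the product is `[H]/N=[C:5]1/N[C@@H:8]1[C@:7]1(C)C[C:4]1=O`.

B: What can be read off the drawings alone?

A: The reactant is a six-membered ring. Between the two drawings C4-C5 breaks, C4-C7 forms and C5-C8 forms. C7-C8 is drawn double in the reactant and single in the product. The product holds two three-membered rings, and the bond between C7 and C8 joins them. The four reacting atoms form a ring of four at the saddle point.

B: How did the forecaster reason toward a barrier?

A: The forecaster argued that the product has everything against it. It reasoned that two small rings are made while the conjugation of the reactant is given up. The barrier was therefore expected to be high.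

B: And the look of the transition state?

A: The forecaster reasoned that such a costly step should have a late transition state, and it expected both new bonds to be well developed there.

B: Did it tell the two new bonds apart?

A: The forecaster mistook C5 for the more electrophilic carbon and C8 for the more nucleophilic one; in fact the ketone carbon C4 is the more electrophilic, and the ring nitrogen makes C7 the nucleophilic end of the alkene. On its mistaken premise it expected the contact between C5 and C8 to be the tighter of the two. The bond to the methyl-bearing C7 was expected to be the longer one.

B: Then the geometry at the saddle point.

A: The calculation gives lengths of 1.87 Å for C4-C7 and 1.52 Å for C5-C8 and 2.04 Å for C4-C5 at the transition state.

B: What do bond orders mean in this account?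

A: Here the bond orders are of Wiberg's kind, in the IAO basis and the charges are IAO charges, at B3LYP-D3(BJ)/def2-SVP on the data set's geometries. The calculation gives a bond order of 0.41 for C4-C7 at the transition state and a bond order of 0.79 for C5-C8. For the bond that is given up it gives a bond order of 0.36 for C4-C5, and for the former double bond a bond order of 1.07 for C7-C8.

B: How far has each bond changed?

A: In shares of the change: C4-C7 has made 44% of its change in bond order, and C5-C8 has made 87% of its change in bond order. For the third bond, C4-C5 has made 61% of its change in bond order. As a mean, on average the three forming and breaking bonds stand at 64% of their change in bond order.

B: Now the energies. Under which convention?

A: For all that comes next, the level is B3LYP-D3/TZVP in the gas phase and the energies are given in electronic energy, unless something else is named; a barrier is counted from the reactant as the data set optimised it on its own. The RGD1 data set reports no path followed from this saddle point at a DFT level; it assigned the saddle point to this reaction with a trained classifier; the energies, at B3LYP-D3/TZVP, are the set's own, and the bond orders and charges are ours, at B3LYP-D3(BJ)/def2-SVP on the set's geometries.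

B: How high is the barrier?

A: The calculation gives a barrier in electronic energy at B3LYP-D3/TZVP in the gas phase (above the reactant as the data set optimised it on its own) that comes to 129.7 kcal/mol.

B: And the two sides against each other?

A: The calculation gives a 64.4 kcal/mol reaction energy in electronic energy at B3LYP-D3/TZVP in the gas phase (between the molecules of the two sides, each as the data set optimised it on its own). For the way back it gives a reverse barrier of 65.3 kcal/mol in electronic energy at B3LYP-D3/TZVP in the gas phase (above the product as the data set optimised it on its own).

B: Then item by item. The barrier?

A: On the barrier: the blind forecast of 58.0 kcal/mol for the barrier in electronic energy at B3LYP-D3/TZVP in the gas phase (above the reactant as the data set optimised it on its own) lies 71.7 kcal/mol under the calculated value.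

B: The position of the transition state?

A: On its position: the blind forecast that the transition state would be late holds: the transition state is late.

B: The two lengths?

A: On the bond to C7: the blind forecast of 2.08 Å for C4-C7 at the transition state is 0.21 Å longer than the calculated value. On the bond between C5 and C8: the forecast of 1.94 Å for C5-C8 is 0.42 Å longer than the calculated value.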